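`Fc1ccccc1[C:1]#[N+:6][O-:3].FC(F)(F)[C:7]#[CH:2]`

Exam question: what happens to the barrier and the transition state of this cycloaddition when the group on C7 is trifluoromethyl in one member and methyl in the other?

The nitrile oxide `[O-:3][N+:6]#[C:1]c1ccccc1F` bears a fluorophenyl ring on C1, with N6 and then O3 beyond it. The alkyne partner is `[CH:2]#[C:7]C(F)(F)F` in one member and `[CH:2]#[C:7]C` in the other. Its terminal carbon C2 carries hydrogen, and C7 carries the group that varies. The reaction as drawn is `Fc1ccccc1[C:1]#[N+:6][O-:3].FC(F)(F)[C:7]#[CH:2]>>Fc1ccccc1-[c:1]1[n:6][o:3][cH:2][c:7]1C(F)(F)F`: two bonds form, C1-C7 and O3-C2, and a five-membered ring closes. The varied group therefore sits directly on an atom that gains a bond.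

The forecaster reasoned that the main interaction at the transition state would be donation from the filled orbital of the dipole into the empty orbital of the alkyne. A trifluoromethyl group was expected to pull density out of the triple bond and drop that empty orbital, and the barrier should fall with it. A methyl group should do the opposite in a mild way. The forecaster judged that the size of the trifluoromethyl group on C7 would stay secondary to this electronic gain. The forecaster concluded that the trifluoromethyl member would have the lower barrier, and it guessed a size for the gap.

Unless the sentence names something else, read every energy as electronic energy at ωB97M-V/def2-TZVP on geometries from B3LYP-D3(BJ)/def2-SVP in the gas phase and every barrier as measured from the separated molecules. The blind forecast that the trifluoromethyl member would have the lower barrier holds: the barrier in electronic energy above the separated molecules at ωB97M-V/def2-TZVP//B3LYP-D3(BJ)/def2-SVP in the gas phase for the trifluoromethyl member, 10.5 kcal/mol, is lower than that for the methyl member, 16.6 kcal/mol. On the size of the gap, the blind forecast of 3.0 kcal/mol for the gap by which the trifluoromethyl member would lie below the other, both barriers taken in electronic energy above the separated molecules at ωB97M-V/def2-TZVP//B3LYP-D3(BJ)/def2-SVP in the gas phase, came out 3.1 kcal/mol too small. The barrier in electronic energy above the separated molecules at ωB97M-V/def2-TZVP//B3LYP-D3(BJ)/def2-SVP in the gas phase of the methyl member lies 6.1 kcal/mol above that of the trifluoromethyl member. Beside this stands a second pair of barriers: the barrier in electronic energy above the separated molecules at B3LYP-D3(BJ)/def2-SVP in the gas phase for the trifluoromethyl member, 6.7 kcal/mol, is lower than that for the methyl member, 12.4 kcal/mol.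

The next thing to examine is the transition state of each member, where the reacting atoms form a ring of five atoms. Bond orders are Wiberg bond orders in the IAO basis and charges are IAO charges, at B3LYP-D3(BJ)/def2-SVP. The group stands on C7. The bond to ask about next is C1-C7, which joins the nitrile oxide to the alkyne, and its partner is O3-C2 at the other side of the ring. At the transition state of the trifluoromethyl member, O3-C2 and C1-C7 are about equally far along. Turning to the other partner, at the transition state of the methyl member, C1-C7 and O3-C2 are about equally far along. Along the path, the transition state is early in both members. Set side by side, the two members are about the same in the share of its change in bond order that C1-C7 has made, the share of its change in bond order that O3-C2 has made and the charge on O3, all at the transition state.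

Where does each path end? The ring closes to `Fc1ccccc1-c1nocc1C(F)(F)F` in one member and to `Cc1conc1-c1ccccc1F` in the other. For these two products, the reaction energy in electronic energy between the separate, relaxed molecules of the two sides at ωB97M-V/def2-TZVP//B3LYP-D3(BJ)/def2-SVP in the gas phase for the methyl member, -82.1 kcal/mol, is higher than that for the trifluoromethyl member, -88.2 kcal/mol.

Back at the transition state, the charges on the three carbons that gain a bond remain to be compared. The nitrile carbon shows C1 with a charge of 0.04 e at the transition state of the trifluoromethyl member, and beside it stands C1 with a charge of 0.02 e at the transition state of the methyl member. On the carbon that bears the varied group, the charge on C7 at the transition state of the methyl member, -0.05 e, is more positive than that at the transition state of the trifluoromethyl member, -0.15 e. At the terminal carbon of the alkyne, the charge on C2 at the transition state of the methyl member, -0.19 e, is more negative than that at the transition state of the trifluoromethyl member, -0.11 e.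

Which charge goes with the barrier in this pair?

In this pair the lower barrier in electronic energy above the separated molecules at ωB97M-V/def2-TZVP//B3LYP-D3(BJ)/def2-SVP in the gas phase goes with the less negative charge on C2 at the transition state.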